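The forecaster thought of the ring on the left before anything else. The structures are these: `Fc1cc(F)cc(-[c:7]2[n:6][n:9][n:4](-c3ccccc3)[n:1]2)c1>>Fc1cc(F)cc([C:7]#[N+:1][N-:4]c2ccccc2)c1.[N:6]#[N:9]`

As drawn, from left to right, this step is a loss of dinitrogen from a 2,5-disubstituted tetrazole to a nitrile imine.

What can be read off the drawing? On the left stands a five-membered ring made of C7 and the four nitrogens N1, N4, N6 and N9. Going round it, C7 is bonded to N6, N6 to N9, N9 to N4, N4 to N1 and N1 back to C7. The difluorophenyl group sits on C7 and the phenyl group on N4. On the right, N6 and N9 stand apart as dinitrogen, joined by a triple bond. C7, N1 and N4 remain as a chain that still carries both aryl groups, with C7 drawn triply bonded to N1, a formal positive charge on N1 and a formal negative charge on N4. Two bonds break: C7-N6 and N4-N9.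

How high should the climb be? The forecaster reasoned that an aromatic ring was giving way to dinitrogen and a reactive, only partly delocalised dipole. It concluded that the step would be uphill in electronic energy. It expected the barrier to sit well above that energy of reaction. Strong heating should be needed for this loss of dinitrogen. The difluorophenyl group should lower the barrier slightly; the phenyl group should delocalise the negative charge developing on N4 and should help somewhat more.

Which ring bond should stretch further? The forecaster reasoned that N4 was substituted and that its lone pair was already pushed toward the ring. It judged the nitrogen-nitrogen single bond to be weaker than the carbon-nitrogen bond. It expected N4-N9 to be stretched further than C7-N6 at the saddle point.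

What should the saddle point look like as a whole? The forecaster reasoned that an uphill step would bring substantial but incomplete bond breaking. It concluded that the transition state would be central, about midway between the two sides.

Now the calculation, beginning with the energies. The level is PBE0-D3(BJ)/def2-TZVP//B3LYP-D3(BJ)/def2-SVP in the gas phase and the energies are given in electronic energy, unless something else is named; a barrier is counted from the reactant at its lowest located minimum.

What does the whole step cost? The calculation arrives at a reaction energy in electronic energy between the separate, relaxed molecules of the two sides at PBE0-D3(BJ)/def2-TZVP//B3LYP-D3(BJ)/def2-SVP in the gas phase that comes to 27.1 kcal/mol.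

And the climb itself? Here the computed path has a barrier in electronic energy above the reactant at its lowest located minimum at PBE0-D3(BJ)/def2-TZVP//B3LYP-D3(BJ)/def2-SVP in the gas phase that comes to 45.7 kcal/mol. The blind forecast of 38.0 kcal/mol for the barrier in electronic energy above the reactant at its lowest located minimum at PBE0-D3(BJ)/def2-TZVP//B3LYP-D3(BJ)/def2-SVP in the gas phase came out 7.7 kcal/mol too low.

The next question concerns the ring bond at C7. The optimised structures have a C7-N6 distance of 1.36 Å at the reactant end of the path and a C7-N6 distance of 1.80 Å at the transition state. The forecast of 1.95 Å for C7-N6 came out 0.15 Å too long, which counts as a hit.

The other ring bond is the one between the two nitrogens. For it the calculation has an N4-N9 distance of 1.33 Å at the reactant end of the path and an N4-N9 distance of 2.24 Å at the transition state. The forecast of 2.10 Å for N4-N9 came out 0.14 Å too short, which counts as a hit.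

How far has each bond travelled at the saddle point, and what has happened to the electrons? By bond order is meant the Wiberg bond order in the IAO basis, by charge the IAO charge, at B3LYP-D3(BJ)/def2-SVP.

The atoms of the departing dinitrogen can be traced by charge. N6 carries -0.20 e on N6 at the reactant end of the path and -0.04 e on N6 at the transition state. N9 has -0.10 e on N9 at the reactant end of the path and -0.02 e on N9 at the transition state. At the carbon end of the ring, the calculation has 0.18 e on C7 at the reactant end of the path and 0.11 e on C7 at the transition state.

The two breaking bonds come next, with a C7-N6 bond order of 0.51 and an N4-N9 bond order of 0.27. The two bonds drawn as triple on the right stand at a C7-N1 bond order of 1.83 and an N9-N6 bond order of 2.57.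

What remains is the shape of the path. The path has a single stage. Along the path C7-N6 lags behind N4-N9. C7-N6 has covered 62% of the way to its product bond order at the transition state, and N4-N9 has covered 79% of the way to its product bond order. On average the two breaking bonds stand at 70% of their change in bond order. The two cleavages also come with a synchronicity of 0.88 at the transition state. The blind forecast that the transition state would be central does not hold: the saddle point is late. For steps of this kind the more reliable ωB97M-V/def2-TZVP puts the reaction energy about 4 kcal/mol lower than PBE0-D3(BJ)/def2-TZVP does, which would make it about +23 kcal/mol for this step.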